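Both reactions start from a six-membered carbon ring with two conjugated double bonds, and both use acetylene as the partner that takes up hydrogen. The labelled reaction of one member carries the atom numbers for both: `CC(=O)OC[C:6]1=[CH:9][CH2:11][CH2:8][CH:12]=[C:3]1C.[CH:10]#[CH:2]>>CC(=O)OC[c:6]1[cH:9][cH:11][cH:8][cH:12][c:3]1C.[CH2:10]=[CH2:2]`. In each member, C3 bears a methyl group, C11 and C8 are the two ring carbons that give up hydrogen, and the same four bonds change. H11-C11 breaks and H11-C10 forms; C8-H8 breaks and H8-C2 forms. The ring ends as a benzene ring and acetylene ends as ethene, `C=C`.

The one change is the group on C6. The acetoxymethyl member starts from `CC(=O)OC[C:6]1=[CH:9][CH2:11][CH2:8][CH:12]=[C:3]1C`, where a methylene carbon joins the ester oxygen to C6, and the ethoxy member starts from `CCO[C:6]1=[CH:9][CH2:11][CH2:8][CH:12]=[C:3]1C`, where oxygen stands directly on C6. None of the four bonds touches C6. C9 lies between C6 and C11, while C3 and C12 lie between C6 and C8, so the group sits further off from the reacting atoms. What does this exchange do to the barrier, and what does each transition state look like?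

The setting, unless another is named: electronic energy, ωB97M-V/def2-TZVP//B3LYP-D3(BJ)/def2-SVP, the gas phase, with a barrier measured from the separated molecules. For this pair, from the ethoxy member to the acetoxymethyl member the barrier in electronic energy above the separated molecules at ωB97M-V/def2-TZVP//B3LYP-D3(BJ)/def2-SVP in the gas phase goes down by 1.9 kcal/mol, from 35.9 kcal/mol to 34.0 kcal/mol.

Now the two transition states. Bond orders are Wiberg bond orders in the IAO basis and charges are IAO charges, at B3LYP-D3(BJ)/def2-SVP. The transition state is early in both members. The path from C6 to C11 runs through C9 alone, and the bond to ask about next is H11-C11. How far has it come compared with the other bond that breaks, and compared with the bonds that form? At the transition state of the ethoxy member, H11-C11 and C8-H8 are about equally far along, and at the transition state of the ethoxy member, H11-C11 and H11-C10 are about equally far along. The comparison with the other new bond reads the same way: H11-C11 and H8-C2 are about equally far along at the transition state of the ethoxy member. What of the two bonds that form on acetylene? At the transition state of the ethoxy member, H11-C10 and H8-C2 are about equally far along. For H8, on its way from C8 to C2, at the transition state of the ethoxy member, C8-H8 and H8-C2 are about equally far along. For all four bonds of the other member, at the transition state of the acetoxymethyl member, H11-C10, H8-C2, H11-C11 and C8-H8 are about equally far along.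

Setting the members side by side, the two members are about the same in the mean share of their change in bond order that the four forming and breaking bonds have made, the charge on H11, the charge on C11, the charge on C8, the charge on H8, the charge on C10, the charge on C2 and the synchronicity, all at the transition state. Where does the step end? The reaction energy in electronic energy between the separate, relaxed molecules of the two sides at ωB97M-V/def2-TZVP//B3LYP-D3(BJ)/def2-SVP in the gas phase for the ethoxy member, -49.0 kcal/mol, and that for the acetoxymethyl member, -49.5 kcal/mol, are about the same. One further pair of barriers remains to set beside the first: the barrier in electronic energy above the separated molecules at B3LYP-D3(BJ)/def2-SVP in the gas phase for the ethoxy member, 24.7 kcal/mol, is higher than that for the acetoxymethyl member, 22.9 kcal/mol.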